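`[H]/N=[CH:5]\[C@@H:3](C)[C:2](=O)[NH:8]C`

What becomes of this amide with an imine beside it, and how high is the barrier for the step?

Start with the groups as drawn. C3 is a stereocentre that carries a methyl group and one hydrogen, and it stands between two carbons: C5, the carbon of an imine whose nitrogen bears a hydrogen, and C2, the carbonyl carbon of a secondary amide. N8 is the amide nitrogen, with one hydrogen and one methyl group. The step as drawn is `[H]/N=[CH:5]\[C@@H:3](C)[C:2](=O)[NH:8]C>>C[CH:3]=[C:2]=O.[H]/N=[CH:5]\[NH:8]C`. A carbon-nitrogen bond forms, a carbon-carbon bond breaks, a carbon-nitrogen bond breaks and a carbon-carbon single bond becomes a double bond: this pattern the step shares with the other members of its class, steps that start from one molecule, all from two public data sets, all recomputed alike. The class takes in which changing bonds share an atom and leaves out all else in a structure; in size the members go up to 10 non-hydrogen atoms.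

The left side is a single molecule and the right side has two. N8-C5 forms, which joins the amide nitrogen to the imine carbon. C3-C5 breaks. N8-C2 breaks, which parts the amide. C3-C2 rises to a double bond. At the saddle point C5, C3, C2 and N8 form a ring of four atoms. One product is methylketene, where the new double bond at C2 stands beside the carbonyl oxygen. The other is a formamidine: C5 now bears N8 in place of C3, so one carbon holds both the imine nitrogen and the nitrogen with the methyl group.

Electronic energies in the gas phase, barriers from the minimum at the reactant end of the path; both levels on geometries from B3LYP-D3(BJ)/def2-SVP. This step's barrier reads 73.4 kcal/mol at M06-2X/def2-TZVP and 74.5 kcal/mol at ωB97M-V/def2-TZVP, a move by +1.1 kcal/mol. Eight of ten of the 419 steps of its class computed alike show a move between -1.2 kcal/mol and +1.2 kcal/mol, with a median of +0.1 kcal/mol: this step lies inside that span. A small median move, +0.1 kcal/mol: the allowance is what to mind; for a next step of this class computed alike, add the class's median to its barrier at M06-2X/def2-TZVP and allow 1.3 kcal/mol either way for the barrier at ωB97M-V/def2-TZVP: in the class itself that held for eight of ten or more of the steps. Left as it stands, this step's 73.4 kcal/mol at M06-2X/def2-TZVP lies 1.1 kcal/mol from its barrier at ωB97M-V/def2-TZVP; with the median added the sum reads 73.5 kcal/mol and misses by 1.0 kcal/mol: within the allowance. This step is one of the 419 steps counted.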